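Start with the bonds that have to be made and broken in this reaction: `N#CC[C@H:4]1[CH2:6][C:9](=O)[O:7]1>>N#CC[CH:4]=[CH2:6].O=[C:9]=[O:7]`. What is made? No bond joins two atoms that were apart. What is broken? C6-C9 and C4-O7 break. And the rest of the ring? C6-C4 rises to a double bond, and O7-C9 rises to a double bond.

Now look at the reactant as a drawing. You have a ring of four atoms, three carbons and one oxygen, and it is a lactone: the ester group is closed on itself. Walk round it with me. C4 bears one hydrogen and the cyanomethyl side chain, and it is bonded to O7 in the ring and to C6. C6 is a methylene carbon with two hydrogens. C9 is the carbonyl carbon, with its own oxygen outside the ring, and it is joined to C6 and to O7. O7 is the ring oxygen, the one that links C9 back to C4.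

Where do the two breaking bonds lie in this ring? C6-C9 and C4-O7 stand opposite each other, with no atom in common. So the ring falls into two fragments of two atoms each, the pair C4 and C6 and the pair C9 and O7. C4 and C6 stay bonded and become the alkene, with the cyanomethyl side chain still on C4. C9 and O7 stay bonded and, with the carbonyl oxygen, leave as carbon dioxide. What happens to the cyano group? Nothing in the drawing: the carbon-nitrogen triple bond stands on both sides, and so does the methylene next to it. C4 is the one stereocentre of the reactant; the products have none. One molecule gives two.

How much energy does that split cost? No structure was relaxed in a solvent: each number there rests on single points at the gas-phase geometries and is set against the gas phase; energies are electronic, at B3LYP-D3(BJ)/def2-SVP, the barrier counted from the minimum at the reactant end of the path; 0.5 kcal/mol or less counts as about the same. The step has, in the calculation, a barrier of 40.7 kcal/mol in the gas phase. With the conductor-like model, acetonitrile lowers the barrier by 0.9 kcal/mol; toluene lowers it by 0.5 kcal/mol: the second counts as about the same as in the gas phase. With SMD, acetonitrile lowers the barrier by 0.8 kcal/mol; toluene lowers it by 0.3 kcal/mol: the second counts as about the same as in the gas phase. The conductor-like model and SMD lie within 0.5 kcal/mol of each other in the barrier, for each solvent. Charges are IAO charges. The labelled atoms are the ring atoms as drawn, C4, C6, C9 and O7: C6-C9 and C4-O7 break, and C6-C4 and O7-C9 each rise to a double bond. At the transition state the labelled atoms bear 0.26 e more charge, signs aside, than at the reactant end of the path. Take 100 steps computed alike whose labelled atoms bear over 0.10 e more charge, signs aside, at the transition state: acetonitrile in the conductor-like model lowers the barrier in 64 of them, leaves it about the same in 20 and raises it in 16; this step is among the 64 with the lower barrier; in SMD acetonitrile lowers this step's barrier.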